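What does the step `O=[S@:6]1[CH2:3][C:9](c2ccoc2)=[CH:4][CH2:5][O:8]1>>O=[S:6]=[O:8].c1cc([C:9](=[CH2:3])[CH:4]=[CH2:5])co1` do at its bonds, and how high is its barrier?

A furan ring sits on C9, joined through one of its carbons that has no bond to the furan oxygen, and an exocyclic oxygen sits on S6 by a double bond. The reactant, `O=[S@:6]1[CH2:3][C:9](c2ccoc2)=[CH:4][CH2:5][O:8]1`, is a six-membered ring of S6, C3, C9, C4, C5 and O8. In that ring S6 is bonded to C3 and to O8, C3 and C5 are methylene groups with two hydrogens each, C4 carries one hydrogen, and C9 carries none. C9 and C4 share the one carbon-carbon double bond of the ring, and C5 is bonded to O8.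

As drawn, from left to right, this step is a retro-hetero-Diels-Alder loss of sulfur dioxide from a sultine to a diene.

Two bonds break: C3-S6 and C5-O8. The ring thus opens at two places, and the sulfur with its two oxygens leaves the chain of four carbons. No bond forms between atoms that were apart in the reactant. C3-C9 rises to a double bond, and C4-C5 rises to a double bond, while C9-C4 drops to a single bond. O8-S6 rises to a double bond. One product is sulfur dioxide, `O=[S:6]=[O:8]`, where S6 bears two doubly bonded oxygens. The other is the diene `[CH2:5]=[CH:4][C:9](=[CH2:3])c1ccoc1`, where C3 and C5 are terminal methylene ends and C9 keeps the furan ring. None of the bonds in the furan ring changes. At the saddle point the reacting atoms form a ring of six atoms, and the shape of the transition state is endo.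

Barriers from the reactant at its lowest located minimum, in electronic energy, in the gas phase, on geometries optimised at B3LYP-D3(BJ)/def2-SVP. Between B3LYP-D3(BJ)/def2-SVP and B3LYP-D3(BJ)/def2-TZVP this step's barrier moves by -5.2 kcal/mol: from 20.3 kcal/mol to 15.1 kcal/mol. Eight of ten of the 82 steps of its class computed alike show a move between -5.3 kcal/mol and -3.2 kcal/mol, with a median of -4.6 kcal/mol: this step lies inside that span. In eight of ten or more of these steps the class's median, added to the barrier at B3LYP-D3(BJ)/def2-SVP, gave the barrier at B3LYP-D3(BJ)/def2-TZVP to within 1.4 kcal/mol: on a next step of the class computed alike allow for that much. On this step itself 20.3 kcal/mol with the median added gives 15.7 kcal/mol, 0.6 kcal/mol from the 15.1 kcal/mol at B3LYP-D3(BJ)/def2-TZVP: within that allowance; taken as it is, the barrier at B3LYP-D3(BJ)/def2-SVP misses that at B3LYP-D3(BJ)/def2-TZVP by 5.2 kcal/mol; this step is one of the 82 steps counted.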